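I start from the drawing: `C[C-:8](C)[N+:5]#[C:9]c1ccc(Cl)cc1.C[N:3]=[CH2:4]>>C[C:8]1(C)[N:5]=[C:9](c2ccc(Cl)cc2)[CH2:4][N:3]1C`. I read the left side. C8 carries two methyl groups and the formal negative charge. C8 is bonded to N5, and N5 carries the formal positive charge. N5 is triple-bonded to C9. C9 carries the chlorophenyl group, with the chlorine para to the point of attachment. That is one partner. The other partner has N3 with one methyl group, double-bonded to C4. C4 is a methylene end with two hydrogens.

I read the right side now. C4 is bonded to C9. N3 is bonded to C8. Two bonds form, then: C9-C4 and C8-N3. C4-N3 drops to a single bond, and N5-C9 drops from a triple to a double bond. The methyl groups and the chlorophenyl group stay on the same atoms. C4 keeps its two hydrogens. The product as drawn holds a five-membered ring with one double bond in it. The ring atoms run C8, N5, C9, C4, N3. C8 now carries N3 as well as N5 and its two methyl groups, so C8 has four neighbours. C9 carries C4, N5 and the aryl ring: three neighbours. The product has no formal charges.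

The step drawn here, read from left to right, is a 1,3-dipolar cycloaddition of a nitrile ylide to an imine.

That settles what the drawing can tell me. The rest needs the calculation. I fix my terms for the path. By bond order is meant the Wiberg bond order in the IAO basis. What follows is electronic energy at B3LYP-D3(BJ)/def2-SVP in the gas phase, with each barrier counted from the complex of the two partners, wherever nothing else is named.

Where does the transition state lie? The transition state lies at 39% of the stretch of the path in which the bonds change. How high is that point, and how far apart do C9 and C4 stand there, and C8 and N3? The point at 39% of the stretch of the path in which the bonds change has an electronic energy at B3LYP-D3(BJ)/def2-SVP in the gas phase of 5.5 kcal/mol above the complex of the two partners, with 2.29 Å for C9-C4 (bond order 0.30), 2.47 Å for C8-N3 (0.17). How high is the barrier? The calculation finds a barrier that comes to 5.5 kcal/mol in electronic energy above the complex of the two partners at B3LYP-D3(BJ)/def2-SVP in the gas phase. Beside it stands a barrier that comes to 7.3 kcal/mol in electronic energy above the complex of the two partners at ωB97M-V/def2-TZVP//B3LYP-D3(BJ)/def2-SVP in the gas phase. How far have the two forming bonds come at the transition state? At the transition state the two forming bonds stand, on average, at 22% of their change in bond order; under 40% counts as early and over 60% as late, so it is early; the per cent of the stretch measures something else, the place on the way. The path has a single stage.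

I look again at C9-C4 and C8-N3. The point at 100% of the stretch of the path in which the bonds change has an electronic energy at B3LYP-D3(BJ)/def2-SVP in the gas phase of 43.2 kcal/mol below the complex of the two partners, with 1.60 Å for C9-C4 (bond order 0.96), 1.63 Å for C8-N3 (0.89). From the point at 100% of that stretch the energy has 15.0 kcal/mol yet to fall to the minimum at the product end of the path. The step has a -58.2 kcal/mol reaction energy in electronic energy between the minima at the two ends of the path at B3LYP-D3(BJ)/def2-SVP in the gas phase.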